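`C/[C:3](N)=[N:6]\[NH:7][C:9](=O)O`

Let us start with the bonds. N7-C3 forms and C9-N6 forms, while N7-C9 breaks. That is the whole ledger of bonds made and lost, and we can read it straight off the drawing.

The reactant is `C/[C:3](N)=[N:6]\[NH:7][C:9](=O)O`. C3 carries a methyl group and an amino group and is double-bonded to N6. N6 is joined to N7, and N7 holds the carboxyl carbon C9 along with its own hydrogen. The product is `C[C@:3]1(N)[N:6]([C:9](=O)O)[NH:7]1`. Now C3, N6 and N7 make a three-membered ring, the carboxyl group stands on N6, and N7 keeps its hydrogen. C3-N6 drops to a single bond. So the carboxyl group walks from one nitrogen to its neighbour while the nitrogen it leaves closes onto carbon.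

At the saddle point the reacting atoms form a ring of four: C3, N6, N7 and C9.

The saddle point and the minima on both sides of it were optimised at B3LYP-D3(BJ)/def2-SVP in the gas phase; every other level we write up is a single point on those same structures. What do we want to know? How high is the climb from the reactant minimum to this four-membered arrangement? What does each of the other levels give for it? And what separates the two minima in energy?

A word on bookkeeping before any number goes on the board: unless something else is named, an energy here is an electronic energy at B3LYP-D3(BJ)/def2-SVP in the gas phase, and a barrier is counted from the minimum at the reactant end of the path.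

For the height of the climb, the barrier in electronic energy above the minimum at the reactant end of the path in the gas phase, always with the saddle point and the minima on both sides as optimised at B3LYP-D3(BJ)/def2-SVP, comes to 78.2 kcal/mol at B3LYP-D3(BJ)/def2-SVP, 78.1 kcal/mol at B3LYP/def2-SVP, 72.1 kcal/mol at M06-2X/def2-TZVP and 72.6 kcal/mol at ωB97M-V/def2-TZVP.

Next, the two ends of the path. The opening entry on the board is a 30.9 kcal/mol reaction energy in electronic energy between the minima at the two ends of the path at B3LYP-D3(BJ)/def2-SVP in the gas phase. The second entry is a 30.9 kcal/mol reaction energy in electronic energy between the minima at the two ends of the path at B3LYP/def2-SVP//B3LYP-D3(BJ)/def2-SVP in the gas phase. The third entry is a 26.8 kcal/mol reaction energy in electronic energy between the minima at the two ends of the path at M06-2X/def2-TZVP//B3LYP-D3(BJ)/def2-SVP in the gas phase. The fourth is a 27.0 kcal/mol reaction energy in electronic energy between the minima at the two ends of the path at ωB97M-V/def2-TZVP//B3LYP-D3(BJ)/def2-SVP in the gas phase.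

Now we set each barrier against that of the level at which the geometries were found, in the same order. To begin, going from B3LYP-D3(BJ)/def2-SVP to B3LYP/def2-SVP//B3LYP-D3(BJ)/def2-SVP, in electronic energy in the gas phase, moves the barrier, counted from the minimum at the reactant end of the path, by 0.2 kcal/mol, which counts as about the same. Then, going from B3LYP-D3(BJ)/def2-SVP to M06-2X/def2-TZVP//B3LYP-D3(BJ)/def2-SVP, in electronic energy in the gas phase, lowers the barrier, counted from the minimum at the reactant end of the path, by 6.1 kcal/mol. And for the remaining level, going from B3LYP-D3(BJ)/def2-SVP to ωB97M-V/def2-TZVP//B3LYP-D3(BJ)/def2-SVP, in electronic energy in the gas phase, lowers the barrier, counted from the minimum at the reactant end of the path, by 5.6 kcal/mol.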